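The drawn step, for my own later use: `N(c1ncnc2c1cc[nH]2)[c:9]1[cH:4][c:8](ccc1N1CCN(S(=O)(C2CC2)=O)CC1)C#C[C@](C)(O)c1nccs1.[CH3:6]>>C1CN(C2=CC=[C:8](C#C[C@](c3nccs3)(C)O)[C@H:4]([CH3:6])[C:9]2Nc2c3c([nH]cc3)ncn2)CCN1S(C1CC1)(=O)=O`.

At first sight the forecaster thought of a methyl radical adding at a ring methine to give a ring radical. It pictured the unpaired electron spread over the ring positions next to C4 and across from it. The forecaster reasoned that the ring would give up its aromatic character for a strong new carbon-carbon sigma bond. It expected an early transition state from that trade. The forecaster judged C4 open to attack with only hydrogen on it. It reasoned that the developing spin would land on C8 and C9, the two neighbours of C4. The alkynyl group on C8 should delocalize the spin into its triple bond, and the nitrogen lone pair on C9 should also stabilize the adjacent radical centre. The forecaster mistakenly placed the piperazine nitrogen across from C4, when it is in fact meta to C4, and so expected it to add some further stabilization, although twisting might limit its donation. The forecaster concluded that these effects would lower the barrier. It also expected dispersion attraction from the large substrate to help the transition state. The amino group next to C4 should cost only a small penalty. Because the transition state should be early, the forming C4-C6 bond should remain long.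

The drawing shows an attack of a small carbon radical on a carbon of a six-membered aromatic ring.

For the energies, barriers count from the separated molecules, as gas-phase electronic energy. A neural network potential named OrbMol v2 gave the geometries and energies.

This step has a 5.1 kcal/mol barrier. The blind forecast of 6.0 kcal/mol for the barrier was 0.9 kcal/mol too high. The barrier is that of a single initial conformer.

Now the geometry, ring bonds to begin with. On the drawn product side, C4 carries the methyl carbon C6, and C9-C4 and C8-C4 are single bonds. The reactant has C9-C4 at 1.39 Å at the path's start and a C8-C4 distance of 1.39 Å at the reactant end of the path. The product has C9-C4 of length 1.50 Å at the product end of the path, a C8-C4 distance of 1.51 Å at the end of the path and a C4-C6 distance of 1.54 Å at the end of the path. The saddle point has C9-C4 of length 1.41 Å in the transition structure and a C8-C4 distance of 1.42 Å in the transition structure. Between the ring and the methyl carbon, the same structure shows C4-C6 measuring 2.22 Å at the saddle point. The forecast of 2.31 Å for C4-C6 turned out 0.09 Å too long. The potential imitates ωB97M-V with def2-TZVPD. A shift fitted to DFT on like steps raised the energy of the separated reactants by four tenths of a kcal/mol.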